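Which bonds have to be made and broken in `C[Si](C)(C)O[C:8](=[CH2:4])[N-:1][N+:2]#[C:6]C>>C[Si](C)(C)O[C:8]1=[N:1][N:2]=[C:6](C)[CH2:4]1`, and what does each reacting atom bear on either side of the arrow?

The step drawn here, read from left to right, is a 1,5-electrocyclisation of an N-vinyl nitrile imine.

One bond has to be made, C6-C4, and the drawn structures show no bond that breaks. Between the two drawings three further bonds change order: N1-C8 rises to a double bond, C6-N2 drops to a double bond, and C8-C4 drops to a single bond.

The reactant is a single open-chain molecule, and the atoms in question run in the sequence C4, C8, N1, N2, C6. C4 is a methylene end with two hydrogens, and it is doubly bonded to C8. C8 bears a trimethylsilyloxy group, whose oxygen is bound directly to C8, and C8 is singly bonded to N1. N1 carries a formal negative charge and no hydrogen. Its neighbour N2 carries a formal positive charge and is triply bonded to C6. C6 bears a methyl group and stands at the other end of the chain. The two formal charges sit on adjacent atoms, and the molecule as a whole is neutral. The silicon-oxygen bond and the carbon-oxygen bond of the silyloxy group are drawn alike on both sides of the arrow.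

The product holds a new five-membered ring of C8, N1, N2, C6 and C4, and it carries no formal charges: C4 is now a ring methylene between C6 and C8, C6 bears the methyl group, C8 bears the trimethylsilyloxy group, and each of the two ring nitrogens is doubly bonded to a ring carbon.

Both barriers count from the reactant at its lowest located minimum, at B3LYP-D3(BJ)/def2-SVP, with geometries and harmonic frequencies of that level, as an ideal gas at 298.15 K and 1 atm; in this class one molecule passes through the saddle point. From electronic to Gibbs free energy a barrier adds three changes: zero-point energy, thermal enthalpy, and entropy times minus the temperature. This reaction's barrier: 15.0 kcal/mol in electronic energy, 16.2 kcal/mol in free energy; the correction is +1.2 kcal/mol. By itself the entropy term is +2.3 kcal/mol: on one molecule's way to the saddle point, translation and nearly all rotation stay as they were. Over 99 counted reactions of the class: a median of +0.7 kcal/mol, -0.1 kcal/mol to +1.2 kcal/mol for four in five; here it lies at the upper end of that range. Among these reactions a correction of +0.7 kcal/mol brought the electronic barrier to the one in free energy, within a margin of 0.8 kcal/mol, in at least four cases in five. This reaction's own sum, 15.7 kcal/mol, misses the computed 16.2 kcal/mol by 0.5 kcal/mol: inside the margin.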